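The question is which bonds change in `CCC[C@:8]12[CH:3]=[CH:9][C@H:5]([CH2:10][CH2:7]1)[C:11](C#N)=[C:6]2C#N>>CCC[c:8]1[cH:3][cH:9][cH:5][c:11](C#N)[c:6]1C#N.[CH2:10]=[CH2:7]` and how high the barrier of this step is. In `CCC[C@:8]12[CH:3]=[CH:9][C@H:5]([CH2:10][CH2:7]1)[C:11](C#N)=[C:6]2C#N` the carbon C8 bears a propyl group and the carbon C5 bears a hydrogen; these two carbons are the bridgeheads, and three two-carbon bridges join them. One bridge, C3 and C9, is a double bond with a hydrogen on each carbon. A second bridge, C6 and C11, is also a double bond, and each of its carbons carries a cyano group, with C6 attached to C8 and C11 attached to C5. The third bridge is saturated: two methylene carbons, with C7 attached to C8 and C10 attached to C5.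

As drawn, from left to right, this step is a retro-Diels-Alder loss of an alkene from a bicyclooctadiene to an arene.

Two bonds break, C8-C7 and C5-C10, and both join a bridgehead to the saturated bridge. That bridge leaves as ethene, `[CH2:10]=[CH2:7]`, and its C10-C7 bond, single as drawn in the reactant, rises to a double bond. The six carbons C8, C3, C9, C5, C11 and C6 stay joined in one ring, and this ring is the new arene of `CCC[c:8]1[cH:3][cH:9][cH:5][c:11](C#N)[c:6]1C#N`. C8-C3, C8-C6, C9-C5 and C5-C11, drawn single in the reactant, gain double-bond character, while C3-C9 and C11-C6, drawn double in the reactant, become ring bonds of the arene. On this ring C8 bears the propyl group, C6 and C11 bear the two cyano groups, and C3, C9 and C5 each bear a hydrogen.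

On geometries from B3LYP-D3(BJ)/def2-SVP throughout: electronic energies in the gas phase, with barriers from the reactant at its lowest located minimum. +6.3 kcal/mol: by so much this step's barrier moves from B3LYP-D3(BJ)/def2-SVP, 28.1 kcal/mol, to ωB97M-V/def2-TZVP, 34.4 kcal/mol. In its class, 112 steps computed alike, the same change comes to +6.6 kcal/mol in the median and to between +5.8 kcal/mol and +7.9 kcal/mol in eight of ten: this step lies inside that span. A next step of this class computed alike: its barrier at B3LYP-D3(BJ)/def2-SVP plus the class's median, give or take 1.3 kcal/mol, is what to expect at ωB97M-V/def2-TZVP: it held in eight of ten or more of these steps. For this step too the sum came within the allowance: 34.7 kcal/mol, 0.3 kcal/mol from its barrier at ωB97M-V/def2-TZVP; taken as it is, the barrier at B3LYP-D3(BJ)/def2-SVP misses that at ωB97M-V/def2-TZVP by 6.3 kcal/mol; this step is itself among the 112 steps counted.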